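Reacting atoms as drawn: `O=C1C=C(F)C(=O)[CH:2]=[CH:1]1.C[C:5](=[O:7])[O:3][OH:4]>>O=C1C=C(F)C(=O)[C@@H:2]2[C@H:1]1[O:4]2.C[C:5]([OH:7])=[O:3]`. C1 and C2 are the two carbons of one ring double bond, each carrying a single hydrogen, and each is bonded to a ring carbonyl carbon. The fluorine stands on the ring's other double bond, on the carbon joined to the carbonyl carbon that C2 is bonded to. On the peracid side, O4 carries H4 and is bonded to O3, and O3 is bonded to C5, which also bears a methyl group and the carbonyl oxygen O7.

As drawn, from left to right, this step is an epoxidation of an alkene by a peracid (the Prilezhaev reaction).

Now the two molecules one at a time. The alkene partner `O=C1[CH:1]=[CH:2]C(=O)C(F)=C1` is a fluorinated benzoquinone: a six-membered ring with two carbonyl groups para to each other and two ring double bonds. C1-C2 is the ring double bond with hydrogen on both of its carbons. The second molecule, `C[C:5](=[O:7])[O:3][OH:4]`, is peracetic acid, and its chain of atoms runs from C5 through O3 and O4 to H4.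

Matching the labels across the arrow gives every change. Three bonds form and two break. O4 is the oxygen that ends up on the ring: C1-O4 forms and C2-O4 forms, and C1-C2 drops to a single bond. O4-O3 breaks and O4-H4 breaks. H4 stays on the acid fragment, where H4-O7 forms. C5-O7 drops to a single bond, and O3-C5 rises to a double bond. The methyl group on C5 and the carbon skeleton of the six-membered ring stay as drawn.

New in the product `O=C1C(F)=CC(=O)[C@@H:1]2[O:4][C@H:2]12` is a three-membered ring made of C1, C2 and O4, and each of those two carbons now bears one hydrogen and O4. The other product, `C[C:5](=[O:3])[OH:7]`, is acetic acid, with O3 as its carbonyl oxygen and O7 carrying the former H4.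

B3LYP-D3(BJ)/def2-SVP for energies, geometries and harmonic frequencies alike, ideal gases at 298.15 K and 1 atm each; in this class two molecules meet at the saddle point, and barriers count from the separated molecules. Added here are the changes in zero-point energy and thermal enthalpy and the entropy term, which is minus the temperature times the change in entropy. 17.7 kcal/mol in electronic energy, 27.5 kcal/mol in free energy: a correction of +9.8 kcal/mol. By itself the entropy term is +11.0 kcal/mol: two molecules that moved freely are one unit at the saddle point, and that motion is now vibration. 177 reactions counted for the class: a median correction of +10.8 kcal/mol, four in five between +10.2 kcal/mol and +11.8 kcal/mol; here it lies under that range. What to try on a further reaction of the class: add 10.8 kcal/mol, allow a margin of 1.0 kcal/mol; at least four cases in five stayed inside that. This reaction's own sum, 28.5 kcal/mol, misses the computed 27.5 kcal/mol by 1.0 kcal/mol: inside the margin; the margin is the longer of that range's two sides from the median, so a reaction beyond the end nearer the median can still lie inside it.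

How often such an estimate holds was counted on some computed cases of the class; for further cases it may hold less often.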